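As drawn, the boron reagent `CO[B:7](OC)[CH2:4]/[CH:9]=[CH:3]/Cl` carries two methoxy groups on B7, a methylene C4 bound to boron, and a chlorine on the alkene carbon C3. Its partner `C[CH:2]=[O:1]` has a methyl group on the carbonyl carbon C2. In going to `CO[B:7](OC)[O:1][C@H:2](C)[C@@H:3](Cl)[CH:9]=[CH2:4]`, C3-C2 forms and B7-O1 forms, while C4-B7 breaks. The double bond moves along the allyl unit: C9-C4 rises to a double bond, C3-C9 drops to a single bond, and O1-C2 drops to a single bond. At the transition state the reacting atoms form a ring of six atoms, in a chair shape.

From the structures alone, the forecaster reasoned that the methoxy groups feed lone-pair density into the empty orbital on boron, so that the binding of the carbonyl oxygen would be weakened and the barrier would go up somewhat. The forecaster argued that the chlorine draws density from the attacking carbon, which should make the carbon-carbon bond a little harder to form. It reasoned that the methyl-bearing aldehyde would be an electrophile of middling strength. For the reaction energy, the forecaster thought that a strong boron-oxygen bond replaces a weaker boron-carbon bond, so the step should release energy, an expected release tempered slightly by the chlorine-bearing carbon.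

A convention is needed at this point: energies are given in electronic energy at ωB97M-V/def2-TZVP//B3LYP-D3(BJ)/def2-SVP in the gas phase, unless something else is named, and a barrier is counted from the separated molecules. The saddle point of this allyl transfer has a barrier in electronic energy above the separated molecules at ωB97M-V/def2-TZVP//B3LYP-D3(BJ)/def2-SVP in the gas phase that comes to 5.0 kcal/mol. On the height of the saddle point: the blind forecast of 13.0 kcal/mol for the barrier in electronic energy above the separated molecules at ωB97M-V/def2-TZVP//B3LYP-D3(BJ)/def2-SVP in the gas phase lies 8.0 kcal/mol over the calculated value. The products lie at a reaction energy in electronic energy between the separate, relaxed molecules of the two sides at ωB97M-V/def2-TZVP//B3LYP-D3(BJ)/def2-SVP in the gas phase that comes to -44.3 kcal/mol. The blind forecast of -26.0 kcal/mol for the reaction energy in electronic energy between the separate, relaxed molecules of the two sides at ωB97M-V/def2-TZVP//B3LYP-D3(BJ)/def2-SVP in the gas phase lies 18.3 kcal/mol over the calculated value.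

The same saddle point can be quoted in other kinds of energy. With vibrations included at their ground level, going from electronic energy to electronic energy with zero-point energy at B3LYP-D3(BJ)/def2-SVP in the gas phase raises the barrier, counted from the separated molecules, by 2.1 kcal/mol. Next, going from electronic energy to enthalpy at B3LYP-D3(BJ)/def2-SVP in the gas phase moves the barrier, counted from the separated molecules, by 0.7 kcal/mol, which counts as about the same. The step to free energy is another matter: going from electronic energy to free energy (harmonic, 1 atm) at B3LYP-D3(BJ)/def2-SVP in the gas phase raises the barrier, counted from the separated molecules, by 17.1 kcal/mol, and the calculation gives a barrier in free energy (harmonic, 1 atm) above the separated molecules at ωB97M-V/def2-TZVP//B3LYP-D3(BJ)/def2-SVP in the gas phase that comes to 22.2 kcal/mol. The treatment of low modes after Grimme lets the entropy of each vibration lie between that of a harmonic oscillator and that of a free rotor, closer to the rotor the softer the vibration, while zero-point energy and enthalpy stay harmonic. Treated in this way, the system has a barrier in free energy (low modes after Grimme, 1 atm) above the separated molecules at ωB97M-V/def2-TZVP//B3LYP-D3(BJ)/def2-SVP in the gas phase that comes to 21.6 kcal/mol. What remains is the standard state, for which the harmonic treatment yields a barrier in free energy (harmonic, 1 M) above the separated molecules at ωB97M-V/def2-TZVP//B3LYP-D3(BJ)/def2-SVP in the gas phase that comes to 20.3 kcal/mol, and the treatment after Grimme yields a barrier in free energy (low modes after Grimme, 1 M) above the separated molecules at ωB97M-V/def2-TZVP//B3LYP-D3(BJ)/def2-SVP in the gas phase that comes to 19.7 kcal/mol.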